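Which bonds have to be made and broken in `CC(=O)/[CH:6]=[N+:9](\C)[CH2-:7].CN(C)[CH:5]=[CH2:1]>>CC(=O)[C@H:6]1[N:9](C)[CH2:7][C@H:5](N(C)C)[CH2:1]1`, and where does the barrier of this step stand in its class?

As drawn, from left to right, this step is a 1,3-dipolar cycloaddition of an azomethine ylide to an alkene.

In the ylide, C6 carries one hydrogen and the acetyl group and is double-bonded to N9, which carries the formal positive charge and a methyl group; C7 is a methylene carbon with the formal negative charge. In the alkene, C5 carries one hydrogen and the dimethylamino group, and C1 is a terminal methylene. C6-C1 forms between the acetyl-bearing carbon and the terminal methylene, and C7-C5 forms between the negatively charged methylene and the amino-bearing carbon. No bond breaks. C1-C5 drops to a single bond, and the carbon-nitrogen double bond at C6 becomes a single bond as well. The formal charges on N9 and C7 are gone in the product, a neutral five-membered ring of C6, N9, C7, C5 and C1. C6 and C5 are the two stereocentres of the product as drawn.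

All barriers rest on electronic energies from B3LYP-D3(BJ)/def2-SVP; every barrier is taken from the separated molecules; no structure was relaxed in a solvent model: each such model acts on the gas-phase geometries as they are. The barrier of this step is 7.3 kcal/mol in the gas phase, 10.4 kcal/mol in a conductor-like polarizable continuum model of acetonitrile, and the shift is +3.1 kcal/mol. Among the steps counted for the class, 168 in all, the shifts centre on a median of +2.4 kcal/mol, with eight of ten inside +1.6 kcal/mol to +3.5 kcal/mol; this step, itself counted, lies within that span. If a further step of this class is in question, add 2.4 kcal/mol to its barrier in the gas phase to estimate the one in the conductor-like model of acetonitrile, plus or minus 1.1 kcal/mol, the farthest that the span runs from its median; what the margin covers is the shift's spread among the counted steps, not a model's error. On the present step 7.3 kcal/mol plus 2.4 kcal/mol comes out at 9.7 kcal/mol; the barrier computed in the conductor-like model of acetonitrile is 10.4 kcal/mol, so that 0.7 kcal/mol lies between the two, inside the margin; with nothing added the gap would be 3.1 kcal/mol.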